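In the step `C[C:8]([CH:2]=[CH2:7])=[CH2:9].O=C1C=CC(=O)[CH:1]=[C:3]1Br>>C[C:8]1=[CH:2][CH2:7][C@@H:1]2C(=O)C=CC(=O)[C@:3]2(Br)[CH2:9]1`, C3 carries the bromine atom and is bonded to one ring carbonyl carbon, while C1 carries a hydrogen and is bonded to the other ring carbonyl carbon. On the other partner, C8 carries the methyl group, C2 carries one hydrogen, and C7 and C9 are the two methylene ends. The step drawn here, read from left to right, is a Diels-Alder reaction. Two bonds form, C7-C1 and C9-C3. C2-C8 rises to a double bond, C7-C2 drops to a single bond, C8-C9 drops to a single bond, and C1-C3 drops to a single bond.

The forecaster reasoned that the two carbonyl groups would withdraw electron density from the reacting double bond. It reasoned that the bromine on C3 would add further polarization. The forecaster assumed that the cisoid shape of the diene would cost a little. The forecaster reasoned that trading pi bonds for sigma bonds would make the step exothermic. It thought that a quaternary C3 would slightly weaken the new C9-C3 bond. The forecaster concluded with one guess for the barrier and one for the reaction energy.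

For the numbers that follow, unless something else is named, an energy here is an electronic energy at ωB97M-V/def2-TZVP on geometries from B3LYP-D3(BJ)/def2-SVP in the gas phase and a barrier is counted from the separated molecules. The path computed for this step runs through the exo saddle point. The calculation gives a barrier that comes to 16.5 kcal/mol above the separated molecules, in electronic energy at ωB97M-V/def2-TZVP//B3LYP-D3(BJ)/def2-SVP in the gas phase. The blind forecast of 15.0 kcal/mol for the barrier in electronic energy above the separated molecules at ωB97M-V/def2-TZVP//B3LYP-D3(BJ)/def2-SVP in the gas phase came out 1.5 kcal/mol too low, which counts as a hit.

The kinds of energy can now be taken in turn. Next stands a barrier that comes to 17.7 kcal/mol above the separated molecules, in electronic energy with zero-point energy at ωB97M-V/def2-TZVP//B3LYP-D3(BJ)/def2-SVP in the gas phase. Enthalpy carries a barrier that comes to 17.2 kcal/mol above the separated molecules, in enthalpy at ωB97M-V/def2-TZVP//B3LYP-D3(BJ)/def2-SVP in the gas phase. The free energy of activation is the difference in Gibbs free energy between the transition state and the chosen starting point, and it is the quantity that enters a rate expression. The harmonic treatment yields a barrier that comes to 30.8 kcal/mol above the separated molecules, in free energy (harmonic, 1 atm) at ωB97M-V/def2-TZVP//B3LYP-D3(BJ)/def2-SVP in the gas phase. Treating the low modes after Grimme brings a barrier that comes to 31.6 kcal/mol above the separated molecules, in free energy (low modes after Grimme, 1 atm) at ωB97M-V/def2-TZVP//B3LYP-D3(BJ)/def2-SVP in the gas phase. A change of standard state in the harmonic treatment brings a barrier that comes to 28.9 kcal/mol above the separated molecules, in free energy (harmonic, 1 M) at ωB97M-V/def2-TZVP//B3LYP-D3(BJ)/def2-SVP in the gas phase. With the low modes after Grimme and that same standard state, the calculation arrives at a barrier that comes to 29.7 kcal/mol above the separated molecules, in free energy (low modes after Grimme, 1 M) at ωB97M-V/def2-TZVP//B3LYP-D3(BJ)/def2-SVP in the gas phase.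

All of these count from the separated molecules. Another starting point is the complex of the two partners, the minimum at the reactant end of the path. From that minimum the saddle point stands at a barrier that comes to 20.5 kcal/mol above the complex of the two partners, in electronic energy at ωB97M-V/def2-TZVP//B3LYP-D3(BJ)/def2-SVP in the gas phase. The same zero yields a barrier that comes to 22.4 kcal/mol above the complex of the two partners, in free energy (low modes after Grimme, 1 M) at ωB97M-V/def2-TZVP//B3LYP-D3(BJ)/def2-SVP in the gas phase. Counted from the complex of the two partners the barrier in electronic energy at B3LYP-D3(BJ)/def2-SVP in the gas phase is 6.7 kcal/mol higher than counted from the separated molecules. One caution: in a basis of this size each partner borrows the other's basis functions once the two are close, which lowers the complex and the transition state by a few kcal/mol against the separated molecules (basis-set superposition).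

The path ends in the product. The path has a reaction energy of -43.7 kcal/mol between the minima at the two ends of the path, in electronic energy at ωB97M-V/def2-TZVP//B3LYP-D3(BJ)/def2-SVP in the gas phase. The same two minima have a reaction energy of -39.6 kcal/mol between the minima at the two ends of the path, in electronic energy at B3LYP-D3(BJ)/def2-SVP in the gas phase. The two sides have a reaction energy of -47.8 kcal/mol between the separate, relaxed molecules of the two sides, in electronic energy at ωB97M-V/def2-TZVP//B3LYP-D3(BJ)/def2-SVP in the gas phase. For the overall energy change, the blind forecast of -31.0 kcal/mol for the reaction energy in electronic energy between the separate, relaxed molecules of the two sides at ωB97M-V/def2-TZVP//B3LYP-D3(BJ)/def2-SVP in the gas phase came out 16.8 kcal/mol too high.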